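`C[C@@H:9](c1ncco1)[C:5](=O)[CH:7]=[N+:4]=[N-:8]`

C9-C7 is the bond to form. C9-C5 and C7-N4 are the bonds to break, as drawn in `C[C@@H:9](c1ncco1)[C:5](=O)[CH:7]=[N+:4]=[N-:8]>>C[C@@H:9](c1ncco1)[CH:7]=[C:5]=O.[N:4]#[N:8]`. As drawn, from left to right, this step is a Wolff rearrangement. On the left stands one molecule, `C[C@H:9]([C:5](=O)[CH:7]=[N+:4]=[N-:8])c1ncco1`, a diazo ketone. C5 is its ketone carbon, bonded to C9 on one side and to C7 on the other. C7 carries one hydrogen and the diazo group, with N4 as the inner nitrogen, bearing the formal positive charge, and N8 as the outer nitrogen, bearing the formal negative charge. C9 is a stereocentre with a methyl group, a hydrogen and an oxazole ring, joined through the ring carbon that lies between the ring nitrogen and the ring oxygen. On the right stand two molecules. One is the ketene `C[C@H:9]([CH:7]=[C:5]=O)c1ncco1`, and the other is molecular nitrogen, `[N:4]#[N:8]`, with no formal charge on N4 or N8. C9-C5 breaks and C9-C7 forms. C7-N4 breaks in the same step. C5-C7 rises to a double bond. N4-N8, a double bond as drawn on the left, is a triple bond on the right. In the drawing C7 takes the place of C5 at the stereocentre C9, with the handedness written the same way on both sides. Everything here is at B3LYP-D3(BJ)/def2-SVP in the gas phase, the geometries and harmonic frequencies too; both reaction energies are taken between the separate, relaxed molecules of the two sides, the reactant side's energy being taken off the product side's; throughout this class one molecule becomes two; each species counts as an ideal gas at 1 atm, 298.15 K. This step's reaction energy: -19.7 kcal/mol in electronic energy, -32.7 kcal/mol in free energy; the correction is -13.0 kcal/mol. -11.1 kcal/mol is the entropy term by itself: splitting one molecule into two trades vibration for translation and rotation; zero-point energy and thermal enthalpy make up the other -1.9 kcal/mol of the correction. Leaving the class aside and counting all 8,144 computed steps in which one molecule becomes two, none larger than 24 non-hydrogen atoms, the middle one of the corrections is -15.1 kcal/mol; four in five stay between -17.1 kcal/mol and -13.3 kcal/mol; where no class is known, take 15.1 kcal/mol off the electronic reaction energy and keep a margin of 2.0 kcal/mol. That margin comes from the steps counted, most of which lose a small molecule, and does not hold for every class: many steps that split a molecule take off about 18 kcal/mol. In this one class 110 steps are counted: median correction -12.7 kcal/mol, four fifths of them between -13.3 kcal/mol and -12.1 kcal/mol; this step lies inside that range. On a further step of the class the estimate of the reaction energy in free energy is its electronic reaction energy less 12.7 kcal/mol, give or take 0.6 kcal/mol, that range's farthest reach from its median; what the margin covers is the correction's spread, not the error of a reaction energy. For this step the coarser estimate is -34.8 kcal/mol, the computed value -32.7 kcal/mol: 2.1 kcal/mol away, outside the coarser rule's margin of 2.0 kcal/mol. Worked with the class's median, -19.7 kcal/mol less 12.7 kcal/mol comes to -32.4 kcal/mol, 0.3 kcal/mol from the computed -32.7 kcal/mol, inside the class's margin of 0.6 kcal/mol; the nearer estimate is the class's. On the same geometries the more reliable ωB97M-V/def2-TZVP gives this step an electronic reaction energy of -31.9 kcal/mol.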